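We begin with the groups flanking each axis. In `c1(CC(C)C)[n:10][c:5]([n:11](-[c:7]2[cH:8]ccc3[c:1]2[O:9]CCO3)[n:4]1)-[c:2]1[cH:6][nH]c(=O)c(c1)Cl`, case A, a triazole nitrogen carries a benzodioxane carbon, and its neighbours on the triazole are a bare nitrogen and a carbon holding a chloropyridone. In `[c:16]1(-[c:12]2[cH:14]cc(OC)c3cccc[c:19]32)[o:13]nc[c:15]1-[c:17]1ccc(Cl)cc1`, case B, an isoxazole carbon carries a naphthalene carbon, with a bare ring oxygen on one flank and a carbon holding a chlorophenyl on the other. Each shows a rotation about the bond between two aromatic rings, through the flat form. Both axes join a five-membered ring to a fused aromatic, and each five-membered ring offers an aryl-bearing flank and a bare flank. They part at the axis atom, N11 against C16, and at the bare atom, N4 against O13. They part again on the fused side, where C1 holds O9 of a dioxane ring while C19 belongs to another benzene ring. A neural network potential named OrbMol v2 yielded energies and geometries.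

We take the triazole first, and we sweep it past the benzene edge, pairing each flank with a partner. Around N11-C7 of case A, C5 bears an aryl ring, N4 is bare, C1 belongs to a fused ring and C8 bears a hydrogen. At the top of the barrier C5 of case A faces C8 and N4 faces C1. The angle between the two ring planes of case A is about 80° in the starting form, 5° at the top of the barrier and about 80° in the final form. The dihedral angle C5-N11-C7-C1 of case A is 173° at the top of the barrier. On the board we mark the contacts to watch, the chloropyridone carbon C2 against H8, and N4 against O9. Where C5 of case A passes C8, the nearest approach is C2···H8 at 2.27 Å, and at the top of the barrier, where N4 of case A meets C1, N4···O9 is down to 2.57 Å. A turn about C5-C2 of case A comes with the motion. In the starting form the angle C5-N11-C7 of case A is 130°, at the top of the barrier 131°, in the final form 130°, and N11-C7 of case A is 1.42 Å in the starting form, 1.43 Å at the top of the barrier and 1.42 Å in the final form. The scale is gas-phase electronic energy, from the starting form. We write down a 12.7 kcal/mol barrier for case A. Each barrier comes from one starting conformer only. The end minus the start of case A comes to 0.0 kcal/mol, and the two count as level. The potential approximates ωB97M-V with def2-TZVPD.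

We move to the isoxazole and repeat the exercise. Next to the axis of case B, O13 is bare, C15 bears an aryl ring, C14 bears a hydrogen and C19 belongs to a fused ring. In the flat form of case B C15 lines up with C14, and O13 with C19. In the starting form the twist about C16-C12 of case B is about 55°, at the top of the barrier 0°, in the final form about 55°. On this side we follow the chlorophenyl carbon C17 toward H14. Where C15 of case B passes C14, the nearest approach is C17···H14 at 2.32 Å. C15-C17 of case B turns as well on the way. Beside the first entry we put a barrier of 4.9 kcal/mol for case B, and the end of case B lies at 0.0 kcal/mol against the start, which counts as level. One transition state was located for each molecule, and others may exist. Setting the two columns side by side, we take the gap. The barrier of case A is 7.8 kcal/mol higher than that of case B. Our comparison also has to carry the chloropyridone against the chlorophenyl, and the isobutyl and methoxy groups out on the far sides of the axis rings. These molecules differ in more than the groups beside the axis.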